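Which bonds have to be made, and which have to give way? Read them off the labels: `O=[C:4]=[CH:2]F.COC(OC)[CH:5]=[O:8]>>COC(OC)[C@@H:5]1[C@@H:2](F)[C:4](=O)[O:8]1`. Two bonds have to be made: C2-C5 and C4-O8. Two others change: C2-C4 drops to a single bond, and C5-O8 drops to a single bond. Does any bond break outright? None does: every atom of both partners ends up in the product.

What does each partner bring? On the left stands a ketene. Its C4 carries two double bonds, one to C2 and one to its own oxygen, and its C2 carries a fluorine and a hydrogen. Beside it stands an aldehyde. Its C5 is double-bonded to O8, carries a hydrogen, and is joined to a carbon bearing two methoxy groups.

Now follow the atoms to the right-hand side. Count the neighbours of C5: on the left you find O8 through a double bond, the hydrogen and the acetal carbon; on the right you find O8 through a single bond, that hydrogen, that carbon and C2. Now take C2: it keeps its fluorine and its hydrogen, stays bonded to C4 through a single bond, and binds C5. And C4? It keeps the double bond to its own oxygen and binds O8. Walk round the new ring: C5 to C2, C2 to C4, C4 to O8, O8 to C5. The product as drawn is a four-membered lactone. The two methoxy groups stay on their carbon, outside the ring, and C2 and C5 are stereocentres as drawn.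

How high is the pass that leads from the two partners to this ring?

Each number in a solvent rests on single points at the gas-phase geometries, in electronic energy at B3LYP-D3(BJ)/def2-SVP, and is set against the gas phase; the barrier is counted from the complex of the two partners; up to 0.5 kcal/mol counts as about the same. The calculation arrives at a barrier of 15.3 kcal/mol in the gas phase. With the conductor-like model, acetonitrile lowers the barrier by 0.5 kcal/mol; toluene lowers it by 0.2 kcal/mol: both count as about the same as in the gas phase. With SMD, acetonitrile lowers the barrier by 1.2 kcal/mol; toluene lowers it by 0.8 kcal/mol. Between the conductor-like model and SMD the barrier differs most for acetonitrile: by 0.7 kcal/mol, SMD's being the lower. Charges are IAO charges. The labelled atoms are C2 and C4 of the ketene and C5 and O8 of the aldehyde, and at them C2-C5 and C4-O8 form, and C2-C4 and C5-O8 each drop to a single bond. Signs aside, the labelled atoms bear about as much charge at the transition state as at the reactant end of the path. In every 100 steps computed alike whose labelled atoms bear about as much charge, signs aside, at the transition state, acetonitrile in the conductor-like model lowers the barrier in 54, raises it in 13 and leaves it about the same in 33: this step belongs to the 33 with about the same barrier; in SMD acetonitrile lowers this step's barrier.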